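`FC(F)(F)/[CH:7]=[CH:8]/[CH:4]=[CH2:9].O=C(C(F)(F)F)[CH:5]=[CH2:3]`

The ring of reacting atoms at this saddle point has six members, C9, C4, C8, C7, C5 and C3, and they belong to the step `FC(F)(F)/[CH:7]=[CH:8]/[CH:4]=[CH2:9].O=C(C(F)(F)F)[CH:5]=[CH2:3]>>O=C(C(F)(F)F)[C@H:5]1[C@@H:7](C(F)(F)F)[CH:8]=[CH:4][CH2:9][CH2:3]1`. The step drawn here, read from left to right, is a Diels-Alder reaction.

In the diene `[CH2:9]=[CH:4]/[CH:8]=[CH:7]/C(F)(F)F`, C9 is the methylene end and C7 bears the trifluoromethyl group. In the dienophile `[CH2:3]=[CH:5]C(=O)C(F)(F)F`, C3 is the methylene end and C5 bears the trifluoroacetyl group. Two bonds form, C9-C3 and C7-C5. C4-C8 rises to a double bond, C9-C4 drops to a single bond, C8-C7 drops to a single bond and C3-C5 drops to a single bond. In the product `O=C([C@@H:5]1[CH2:3][CH2:9][CH:4]=[CH:8][C@@H:7]1C(F)(F)F)C(F)(F)F`, the two groups stand on the neighbouring ring atoms C5 and C7.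

The saddle point has the endo shape, with the trifluoroacetyl group as the reference group, and it is s-cis. It and the minima on both sides were optimised at B3LYP-D3(BJ)/def2-SVP in the gas phase, and each other level in this discussion is a single point on those geometries. The comparison concerns these levels and this one saddle point, and it passes no judgement on any of them. How high does the saddle point stand above the separated molecules at the level of its own geometry? How far does a single point at another level move that barrier? And what does each level make of the reaction energy?

What follows is electronic energy at B3LYP-D3(BJ)/def2-SVP in the gas phase, with each barrier counted from the separated molecules, wherever nothing else is named. Two single-point levels stand beside the geometry's own, and their shifts come ahead of the barriers. For the first of these, with B3LYP-D3(BJ)/def2-SVP as the reference, PBE0-D3(BJ)/def2-TZVP//B3LYP-D3(BJ)/def2-SVP gives a barrier, counted from the separated molecules, that is 3.1 kcal/mol higher, in electronic energy in the gas phase. For the second, with B3LYP-D3(BJ)/def2-SVP as the reference, ωB97M-V/def2-TZVP//B3LYP-D3(BJ)/def2-SVP gives a barrier, counted from the separated molecules, that is 8.5 kcal/mol higher, in electronic energy in the gas phase.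

The barriers themselves can now be set out in the same order of levels, beginning from the geometry's own. One set of structures, the saddle point and the minima on both sides as optimised at B3LYP-D3(BJ)/def2-SVP, gives a barrier in electronic energy above the separated molecules in the gas phase of 5.9 kcal/mol at B3LYP-D3(BJ)/def2-SVP, 9.0 kcal/mol at PBE0-D3(BJ)/def2-TZVP and 14.4 kcal/mol at ωB97M-V/def2-TZVP.

The reaction energies remain, taken in that order again. The computed series opens with a -45.9 kcal/mol reaction energy at B3LYP-D3(BJ)/def2-SVP in the gas phase, in electronic energy, between the separate, relaxed molecules of the two sides. Next comes a -46.7 kcal/mol reaction energy at PBE0-D3(BJ)/def2-TZVP//B3LYP-D3(BJ)/def2-SVP in the gas phase, in electronic energy, between the separate, relaxed molecules of the two sides. The series closes with a -45.3 kcal/mol reaction energy at ωB97M-V/def2-TZVP//B3LYP-D3(BJ)/def2-SVP in the gas phase, in electronic energy, between the separate, relaxed molecules of the two sides.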